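`COC(=O)[C:1](C)=[N+:4]=[N-:3].FC(F)(F)[C:6]#[CH:8]>>COC(=O)[C@:1]1(C)[N:4]=[N:3][C:6](C(F)(F)F)=[CH:8]1`

`CC[C:1](C)=[N+:4]=[N-:3].FC(F)(F)[C:6]#[CH:8]>>CC[C@:1]1(C)[N:4]=[N:3][C:6](C(F)(F)F)=[CH:8]1`

The pair shown is made of two reactions of a single class: from left to right as drawn, a 1,3-dipolar cycloaddition of a diazo compound to an alkyne each time.

In the methoxycarbonyl member and the ethyl member alike, the left-hand side holds the same alkyne, with a trifluoromethyl group on C6 and a hydrogen on C8, and a diazo compound whose carbon C1 bears a methyl group and is bonded to the nitrogen pair N4 and N3. N4 carries a formal positive charge and N3 a formal negative charge. The right-hand side of each is one neutral molecule, a ring of five atoms running C1, N4, N3, C6, C8 and back to C1, and the formal charges are gone. Two bonds form, C1-C8 and N3-C6, and they close that ring. No bond breaks outright: C1-N4 drops to a single bond and C8-C6 drops to a double bond. The one group that is changed stands on C1: a methoxycarbonyl group in the methoxycarbonyl member, an ethyl group in the ethyl member. C1 is an atom whose bonds change, and the group sits directly on it on both sides: on the left on the diazo carbon, doubly bonded to N4, and on the right on the ring carbon, singly bonded to N4 and C8. The group is attached through its carbonyl carbon in the methoxycarbonyl member and through its methylene carbon in the ethyl member.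

What is compared throughout is the electronic reaction energy at B3LYP-D3(BJ)/def2-SVP; in the solvent model no structure is relaxed again: reactants and products stand as optimised in the gas phase; a reaction energy is, for both members, the difference between the separate, relaxed molecules of the two sides, left-hand side subtracted from right-hand side; which member has the lower, that is the more negative, reaction energy is said only for differences above 1.0 kcal/mol. The methoxycarbonyl member has a reaction energy of -49.9 kcal/mol in the gas phase, the ethyl member one of -61.5 kcal/mol; the two differ by 11.6 kcal/mol, with the ethyl member the lower. For the reaction energy in a conductor-like polarizable continuum model of toluene the calculation returns -50.4 kcal/mol for the methoxycarbonyl member and -62.2 kcal/mol for the ethyl member: the ethyl member is lower in reaction energy by 11.8 kcal/mol. On paper, the ethyl member's reaction forwards and the methoxycarbonyl member's backwards add up to an exchange, whose energy is the ethyl member's reaction energy less the methoxycarbonyl member's. Between the gas phase and the conductor-like model of toluene the shifts in reaction energy are -0.5 kcal/mol for the methoxycarbonyl member, -0.7 kcal/mol for the ethyl member: the difference goes from -11.6 kcal/mol to -11.8 kcal/mol, a change of 0.2 kcal/mol. The count for this class covers 329 pairs built from 315 reactions: the median sizes are 0.5 kcal/mol for the shift of a reaction energy and 0.3 kcal/mol for the change of a difference; in eight pairs out of ten the change stays at 0.8 kcal/mol or less; a lower member is named in the gas phase in 261 pairs; in the conductor-like model of toluene that member stays lower in 241, gives way in none, and the call is too close in 20; this pair is part of that count. Given a further pair from this class, carry the difference in the gas phase over unchanged; eight times out of ten the difference in the conductor-like model of toluene lies within 0.8 kcal/mol of that; in 241 of the 261 ranked pairs the lower member stays the same; single reaction energies are shifted more, but less than twice as much: 0.5 kcal/mol against 0.3 kcal/mol in the median; agreement between the two settings is counted; the accuracy of the continuum model is a separate matter. This pair: a change of 0.2 kcal/mol in the difference, within the 0.8 kcal/mol that covers eight pairs in ten; the ethyl member stays the lower member, in the gas phase and in the conductor-like model of toluene.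

How often such an estimate holds was counted on some computed cases of the class; for further cases it may hold less often.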